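Look at the two molecules before anything else. The first is `N[C:4](=O)[O:9]O`: the carbonyl carbon C4 carries an amino group, its carbonyl oxygen, and the peroxide oxygen O9, which in turn carries a hydroxyl group. The second is `C[C:5](C)=[CH2:7]`: C5 bears two methyl groups, and C7 is a plain methylene end. The product is `C[C:5](C)([C:4](N)=O)[CH2:7][O:9]O`.

Which bonds have to change? C5-C4 forms and C7-O9 forms. C4-O9 breaks. C5-C7 drops to a single bond. The reacting atoms C4, C5, C7 and O9 form a ring of four atoms at the transition state.

What would you say from the drawing alone? A forecaster who saw only the structures reasoned that a four-centre arrangement cannot keep good overlap for all the changing bonds at once, so the barrier should be high. The forecaster thought that the two methyl groups let C5 carry positive character, so that O9 should seek C7 at the outset. It reasoned that the amide nitrogen feeds electron density into C4, so that the carbon-carbon bond should close slowly. From this it expected the oxygen to attach to C7 before the old bond between C4 and O9 lets go. The path would then run through one saddle point in two stages, an oxygen transfer and then a carbon transfer. The forecaster judged that the new carbon-carbon bond would be partly made at the saddle with the pi bond already largely consumed, so it expected a central transition state.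

Now walk along the path with me. Two conventions come in here: barriers are counted from the complex of the two partners; unless something else is named they are given in electronic energy, in the gas phase, at B3LYP-D3(BJ)/def2-SVP, and bond orders are Wiberg bond orders in the IAO basis.

Where do the four atoms stand at the reactant end? Watch the two gaps across the ring and the old carbon-oxygen bond: 1% into the stretch of the path in which the bonds change, the electronic energy at B3LYP-D3(BJ)/def2-SVP in the gas phase stands at 26.2 kcal/mol above the complex of the two partners; C5-C4 is 2.58 Å long (bond order 0.02), C7-O9 is 2.30 Å long (0.03), C4-O9 is 1.41 Å long (0.92).

Where does the top of the path lie? In the calculation, the transition state comes at 42% of the stretch of the path in which the bonds change. On its position: the blind forecast that the transition state would be central holds: judged by how far the bond changes have come, the transition state is central.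

How high is that top? The path's own level yields a barrier of 60.5 kcal/mol in electronic energy above the complex of the two partners at B3LYP-D3(BJ)/def2-SVP in the gas phase. A single-point energy on the same geometry puts beside it a barrier of 64.8 kcal/mol in electronic energy above the complex of the two partners at ωB97M-V/def2-TZVP//B3LYP-D3(BJ)/def2-SVP in the gas phase. The blind forecast of 45.0 kcal/mol for the barrier in electronic energy above the complex of the two partners at B3LYP-D3(BJ)/def2-SVP in the gas phase was 15.5 kcal/mol too low.

Next question: what is the sequence of the two bonds at O9? You can read it from their midpoints, where C7-O9 is half changed at 47% of the stretch of the path in which the bonds change and C4-O9 is half changed at 48% of that stretch. As for the sequence, the blind forecast that C7-O9 would change before C4-O9 along the path does not hold: along the path C7-O9 and C4-O9 change together. And for the shape of the whole path, the forecast that the path would run in two stages does not hold: along the path the bonds change in one stage.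

Last, go to the product end and look at the same three distances once again: 99% into the stretch of the path in which the bonds change, the electronic energy at B3LYP-D3(BJ)/def2-SVP in the gas phase stands at 7.4 kcal/mol above the complex of the two partners; C5-C4 is 1.56 Å long (bond order 0.91), C7-O9 is 1.46 Å long (0.93), C4-O9 is 2.18 Å long (0.07).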